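What happens to the atoms in `[CH2:5]=[S+:3][O-:4].C[C:6](C)=[CH:1]c1ncco1>>C[C:6]1(C)[O:4][S:3][CH2:5][C@@H:1]1c1ncco1`, and how high is the barrier of this step?

Let us start with what the drawing shows. In the sulfine `[CH2:5]=[S+:3][O-:4]`, C5 is a methylene end with two hydrogens, double-bonded to S3; S3 carries the formal positive charge and is bonded to O4, which carries the formal negative charge. In the alkene `C[C:6](C)=[CH:1]c1ncco1`, C6 bears two methyl groups, while C1 bears one hydrogen and an oxazole ring, attached through the ring carbon between its nitrogen and oxygen.

The step drawn here, read from left to right, is a 1,3-dipolar cycloaddition of a sulfine (a thiocarbonyl oxide) to an alkene.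

Two bonds form: C5-C1 joins the methylene end to the carbon bearing the oxazole ring, and O4-C6 joins the oxygen to the carbon bearing the methyl groups. C5-S3 drops to a single bond, and C1-C6 drops to a single bond. At the saddle point the reacting atoms form a ring of five atoms, and its shape is endo. The product `C[C:6]1(C)[O:4][S:3][CH2:5][C@@H:1]1c1ncco1` has a new five-membered ring in which S3 and O4 carry no formal charge, and C1 is a stereocentre.

Both barriers count from the separated molecules, at B3LYP-D3(BJ)/def2-SVP in the gas phase, with geometries and harmonic frequencies of that level; in this class two molecules meet at the saddle point. To the electronic barrier is added the change in zero-point energy, the energy that a molecule's vibrations keep even at absolute zero. For this step the calculation gives 8.1 kcal/mol in electronic energy and 9.4 kcal/mol with zero-point energy: its correction is +1.3 kcal/mol. Over 491 counted steps of the class: a median correction of +1.5 kcal/mol, +1.3 kcal/mol to +1.8 kcal/mol for four in five; this step's correction lies at the lower end of that range. The rule to carry over: electronic barrier plus 1.5 kcal/mol gives the barrier with zero-point energy, within 0.3 kcal/mol for at least four in five counted steps. 8.1 kcal/mol plus 1.5 kcal/mol makes 9.6 kcal/mol; computed: 9.4 kcal/mol; the gap, 0.2 kcal/mol, lies inside the margin. A basis as small as def2-SVP describes oxidised sulfur poorly. With the geometries unchanged, a better level, ωB97M-V/def2-TZVP, gives this step an electronic barrier of 18.3 kcal/mol.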